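`[CH2:1]=[S+:6][O-:2].N#Cc1cccc([C:8]#[CH:4])c1>>N#Cc1cccc([C:8]2=[CH:4][CH2:1][S:6][O:2]2)c1`

`[CH2:1]=[S+:6][O-:2].FC(F)(F)[C:8]#[CH:4]>>FC(F)(F)[C:8]1=[CH:4][CH2:1][S:6][O:2]1`

The two reactions shown share their class: either one, taken from left to right as drawn, is a 1,3-dipolar cycloaddition of a sulfine (a thiocarbonyl oxide) to an alkyne.

The left-hand side of both reactions holds the same sulfine: C1, S6 and O2 in a chain, with a methylene end at C1, a formal plus on S6 and a formal minus on O2. Its partner is a terminal alkyne, C8 triple-bonded to C4, with a hydrogen on C4. The right-hand side is one molecule, a five-membered ring running C8, C4, C1, S6, O2 and closed by the bond from O2 to C8.

Bond changes, same for the 3-cyanophenyl member and the trifluoromethyl member: two bonds form, C1-C4 and O2-C8. C1-S6 drops to a single bond. C4-C8 is triple on the left and double on the right. The formal charges on S6 and O2 are gone on the right. No pair of atoms bonded on the left stands unbonded on the right.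

The changed group sits directly on C8, an atom whose bonds change, on both sides: on the alkyne carbon at left, on the ring carbon bonded to O2 at right. In the 3-cyanophenyl member a phenyl ring carbon is bonded to C8, with the cyano group meta to it, further off. In the trifluoromethyl member the group's carbon is bonded to C8 and bears the three fluorines.

One definition serves both members: right-hand side less left-hand side, taken between the separate, relaxed molecules of the two sides; which member has the lower, that is the more negative, reaction energy is said only for differences above 1.0 kcal/mol; only the kind of energy changes; level and medium stay B3LYP-D3(BJ)/def2-SVP and the gas phase; neither kind of energy has structures of its own: structures and harmonic frequencies are those of B3LYP-D3(BJ)/def2-SVP; in the free energies the temperature is 298.15 K and each molecule is an ideal gas at 1 atm; both reactions join two molecules into one; the entropy lost with the free motion of two molecules enters only the free energy, with a plus sign.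

In electronic energy the reaction energy of the 3-cyanophenyl member is -66.8 kcal/mol and that of the trifluoromethyl member -69.7 kcal/mol; the trifluoromethyl member's reaction energy is the lower of the two, by 2.9 kcal/mol.

The 3-cyanophenyl member has a reaction energy of -50.3 kcal/mol in free energy, the trifluoromethyl member one of -53.1 kcal/mol; the trifluoromethyl member's reaction energy is the lower of the two, by 2.8 kcal/mol.

The difference, the trifluoromethyl member's reaction energy less the 3-cyanophenyl member's, is itself a reaction energy: that of a formal exchange, the trifluoromethyl member's reaction run forwards and the 3-cyanophenyl member's run backwards.

The 3-cyanophenyl member's reaction energy shifts by +16.5 kcal/mol between electronic energy and free energy; the trifluoromethyl member's shifts by +16.6 kcal/mol; the difference was -2.9 kcal/mol and becomes -2.8 kcal/mol: a change of 0.1 kcal/mol.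

For this class the count runs over 566 pairs, which draw on 461 reactions: a reaction energy shifts by 17.2 kcal/mol in the median, a difference by 0.6 kcal/mol (sizes only); eight in ten differences change by 1.0 kcal/mol at most; a lower member can be named in electronic energy in 435 pairs: in free energy the same member is lower in 403, the other in none, and the call is too close in 32; this pair is part of that count.

For one more pair from the class, take the difference as it stands in electronic energy and use that value in free energy: eight pairs out of ten stay within 1.0 kcal/mol; of the 435 ranked pairs the ranking survives in 403; single reaction energies are shifted at least twice as much, 17.2 kcal/mol against 0.6 kcal/mol in the median; the accuracy of the harmonic treatment is not what these counts test.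

Held against that rule, this pair's difference changes by 0.1 kcal/mol, within the rule's 1.0 kcal/mol; and the trifluoromethyl member keeps the lower reaction energy from electronic energy to free energy.

How often such an estimate holds was counted on some computed cases of the class; for further cases it may hold less often.

Oxidised sulfur needs a larger basis than def2-SVP. With the geometries unchanged, a better level, ωB97M-V/def2-TZVP, gives electronic reaction energies of -53.4 kcal/mol for the 3-cyanophenyl member and -56.5 kcal/mol for the trifluoromethyl member.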